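Question: what does the step `O=C(N(C[CH:1]=[CH2:8])c1[c:2]cc(C)cc1Cl)c1cc2ccccc2cc1>>c1c2ccc(cc2ccc1)C(N1c2c(cc(c[c:2]2[CH2:8][CH:1]C1)C)Cl)=O` cost in energy, and what does its transition state look like?

One bond has to form, C8-C2, and none is drawn as breaking; C8-C1 falls to a single bond. This is a six-membered ring closure by an aryl radical on an allyl group. C2 is the ring carbon that lacks a hydrogen in the reactant. One of its ring neighbours bears the nitrogen, and the other bears a hydrogen. The chlorine sits on the second carbon next to the nitrogen-bearing carbon, and the methyl group sits opposite the nitrogen-bearing carbon. C8 is the terminal methylene of the allyl group and bears only hydrogens. C1 bears one hydrogen and the methylene joined to the nitrogen. That nitrogen also carries a carbonyl group with a naphthyl ring on it. In the product, C1 is the radical centre, and a new ring holds five carbons and the nitrogen.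

How far apart are C8 and C2 in the transition structure, and how long is C8-C1 there? The reactant has C8-C1 of length 1.32 Å in the path's first minimum. The transition state has C8-C2 of length 2.33 Å in the transition state and C8-C1 at 1.35 Å at the transition state. The product has C8-C2 of length 1.51 Å at the path's product end and C8-C1 at 1.49 Å at the product end of the path.

What is the barrier, and how does the product compare with the reactant in energy? To answer that, gas-phase electronic energy is meant, measured from the minimum at the start of the path. Both energies and geometries were produced by OrbMol v2, a neural network potential. The computation yields a 4.4 kcal/mol barrier for this step. The balance of the step is a reaction energy that comes to -39.3 kcal/mol between the two end minima. The path started from a single initial conformer. The potential aims to copy ωB97M-V with def2-TZVPD.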